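`CO[B:2](OC)[CH2:1]/[CH:5]=[CH:3]/C(F)(F)F`

Let us begin with what the drawing gives us. B2 carries two methoxy groups and is bonded to the methylene end C1. C1 is joined to C5, and C5 is joined by a double bond to C3, which bears the trifluoromethyl group. Here is the step on the board: `CO[B:2](OC)[CH2:1]/[CH:5]=[CH:3]/C(F)(F)F>>CO[B:2](OC)[C@H:3](C(F)(F)F)[CH:5]=[CH2:1]`. As drawn, from left to right, this step is a 1,3-borotropic shift of an allylboron compound. We read the changes straight off the two sides: B2-C3 forms and B2-C1 breaks. C5-C3 drops to a single bond, and C1-C5 rises to a double bond.

Working from these structures alone, the forecaster reasoned that the oxygen lone pairs of the methoxy groups would feed the empty orbital on boron. Boron would then be a weak acceptor, and the cyclic transition state should be poorly stabilised. That should push the barrier above the low values expected with alkyl groups on boron. The trifluoromethyl group on C3 should pull electron density out of the allyl system and weaken its interaction with boron further. The forecaster pictured one concerted motion through a single transition state. It expected the bond breaking and the bond forming to be tightly coupled, with neither clearly first. The forecaster judged that the small bridged ring would keep boron roughly midway between C1 and C3, so it concluded that the transition state would be central.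

Now we walk along the path. The level is B3LYP-D3(BJ)/def2-SVP in the gas phase and the energies are given in electronic energy, unless something else is named; a barrier is counted from the minimum at the reactant end of the path. For the bonds, by bond order is meant the Wiberg bond order in the IAO basis, by charge the IAO charge. We keep our eyes on B2 and its two carbons, C1 and C3: at 50% of the stretch of the path in which the bonds change the electronic energy at B3LYP-D3(BJ)/def2-SVP in the gas phase is 40.1 kcal/mol above the minimum at the reactant end of the path, with B2-C3 at 2.01 Å (bond order 0.36), B2-C1 at 1.82 Å (0.57).

Where does the transition state lie? The transition state lies at 55% of the stretch of the path in which the bonds change. On the position of the saddle point, the blind forecast that the transition state would be central holds: judged by how far the bond changes have come, the transition state is central.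

Its height comes next. The calculation gives a barrier in electronic energy above the minimum at the reactant end of the path at B3LYP-D3(BJ)/def2-SVP in the gas phase that comes to 40.7 kcal/mol. Beside it stands a barrier in electronic energy above the minimum at the reactant end of the path at ωB97M-V/def2-TZVP//B3LYP-D3(BJ)/def2-SVP in the gas phase that comes to 40.2 kcal/mol. As for the height, the blind forecast of 32.0 kcal/mol for the barrier in electronic energy above the minimum at the reactant end of the path at B3LYP-D3(BJ)/def2-SVP in the gas phase was 8.7 kcal/mol too low.

Do the two bonds change together or one after the other? B2-C3 is half changed at 57% of the stretch of the path in which the bonds change, and B2-C1 is half changed at 57% of that stretch. The blind forecast that the two bonds would change together along the path is left without a verdict here.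

We go back to B2 and read its two carbons once more: at 98% of the stretch of the path in which the bonds change the electronic energy at B3LYP-D3(BJ)/def2-SVP in the gas phase is 15.7 kcal/mol above the minimum at the reactant end of the path, with B2-C3 at 1.62 Å (bond order 0.84), B2-C1 at 2.52 Å (0.08). At 98% of that stretch the path is not yet at its end: the energy there lies 15.6 kcal/mol above the minimum at the product end of the path. The calculation finds a reaction energy of 0.1 kcal/mol in electronic energy between the minima at the two ends of the path at B3LYP-D3(BJ)/def2-SVP in the gas phase. The blind forecast that the path would run in one stage holds: the path runs in one stage.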